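A: Start from the drawing, `C[N:4]1C[C@H:2]1C#N`. It is a ring of three atoms: N4, C2 and a methylene carbon. N4 bears a methyl group. C2 bears the cyano group and the hydrogen H2.

B: And N4 and C2 are direct neighbours in that ring?

A: Yes, they are bonded to each other. The step I propose is `C[N:4]1C[C@H:2]1C#N>>C[NH+:4]1C[C-:2]1C#N`. H2 moves from C2 to the atom beside it. C2-H2 breaks and N4-H2 forms.

B: What do the formal charges look like afterwards?

A: In `C[NH+:4]1C[C-:2]1C#N` the nitrogen has four bonds and a positive charge. C2 keeps three bonds and carries a negative charge, with the cyano group still on it. The ring itself stays closed as drawn.

B: So the reacting atoms are only N4, C2 and H2. What shape does that give at the saddle point?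

A: There the three of them form a ring of three atoms, with H2 between C2 and N4.

B: Then my questions are plain. How high is the climb for such a shift? And how much does the number move when the level is changed on the same structures?

A: A word on the convention before any energy: barriers are counted from the minimum at the reactant end of the path; unless something else is named they are given in electronic energy, in the gas phase, at B3LYP-D3(BJ)/def2-SVP.

B: Good. The geometry's own level, then.

A: For the hydrogen shift the calculation gives a barrier of 73.5 kcal/mol in electronic energy above the minimum at the reactant end of the path at B3LYP-D3(BJ)/def2-SVP in the gas phase. Across the step it gives a reaction energy in electronic energy between the minima at the two ends of the path at B3LYP-D3(BJ)/def2-SVP in the gas phase that comes to 37.9 kcal/mol.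

B: The structures stay as they were found. Which calculation comes next?

A: The next calculation gives a barrier of 75.7 kcal/mol in electronic energy above the minimum at the reactant end of the path at M06-2X/def2-TZVP//B3LYP-D3(BJ)/def2-SVP in the gas phase.

B: And against the starting value?

A: Set beside the geometry's own level, in electronic energy in the gas phase, the change from B3LYP-D3(BJ)/def2-SVP to M06-2X/def2-TZVP//B3LYP-D3(BJ)/def2-SVP raises the barrier, counted from the minimum at the reactant end of the path, by 2.2 kcal/mol. For the step as a whole the same calculation gives a reaction energy in electronic energy between the minima at the two ends of the path at M06-2X/def2-TZVP//B3LYP-D3(BJ)/def2-SVP in the gas phase that comes to 38.1 kcal/mol.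

B: One level is left. What does it give for the climb?

A: There the calculation gives a barrier of 73.2 kcal/mol in electronic energy above the minimum at the reactant end of the path at ωB97M-V/def2-TZVP//B3LYP-D3(BJ)/def2-SVP in the gas phase.

B: And the energy of the step?

A: It gives a reaction energy in electronic energy between the minima at the two ends of the path at ωB97M-V/def2-TZVP//B3LYP-D3(BJ)/def2-SVP in the gas phase that comes to 37.8 kcal/mol.

B: Which leaves the shift of the climb against the geometry's own level.

A: For this saddle point, in electronic energy in the gas phase, the change from B3LYP-D3(BJ)/def2-SVP to ωB97M-V/def2-TZVP//B3LYP-D3(BJ)/def2-SVP moves the barrier, counted from the minimum at the reactant end of the path, by 0.3 kcal/mol, which counts as about the same.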